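Take the drawn structures before anything else: `c1cc2[nH]cc(c2cc1)/[CH:4]=[CH:8]/C(/C=C/c1c(OC)cc(OC)cc1OC)=O.[CH:9]1[CH:7]=[CH:5]C[CH:6]=1>>[C@H:4]1([C@@H:6]2C[C@@H:5]([CH:7]=[CH:9]2)[C@H:8]1C(/C=C/c1c(OC)cc(cc1OC)OC)=O)c1c[nH]c2c1cccc2`. The drawing shows a Diels-Alder reaction.

What can be read off with certainty? In the substrate a ketone carries two alkene arms. One arm holds C8 and C4, with C8 on the carbonyl carbon and an indole ring on C4. The other arm ends in a phenyl ring with three methoxy groups, and it is untouched as drawn. The cyclopentadiene is a five-membered ring with one methylene carbon. Its double bonds are C6-C9 and C7-C5. In the product C4-C6 and C8-C5 are new bonds. C8-C4, C6-C9 and C7-C5 drop to single bonds, and C9-C7 becomes a double bond.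

What has to be known next is how long the new bonds are at the transition state and how high that saddle point stands. The forecaster was shown the structures, the bonds that change, the method and the questions, but no number. The forecaster reasoned that C4 would normally be the more electrophilic end, with its bond forming early. The forecaster thought that the donating indolyl group on C4 would largely cancel that polarization. It reasoned that charge transfer into the carbonyl should favour early bonding at C4, so C4-C6 should be somewhat shorter than C8-C5. The forecaster expected the barrier to lie above that of a simple vinyl ketone. It reasoned that the alkene would be disubstituted, deactivated by a strong donor and forced to give up conjugation between the indole and the carbonyl. It argued that nothing would assist polarization in the gas phase.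

On what footing can any of this be tested?

The energies and coordinates were computed with OrbMol v2, a neural network potential. The potential approximates ωB97M-V with def2-TZVPD. Energies and geometries both carry a correction from a small network trained on like steps at the potential's target DFT level. Barriers are counted from the complex of the two partners, as gas-phase electronic energy.

How high is the saddle point? The step has an activation barrier of 19.1 kcal/mol. The blind forecast of 21.0 kcal/mol for the barrier came out 1.9 kcal/mol too high. The start is one located arrangement of the partners, in one conformer, which need not be the lowest.

And the energy balance of the step? The calculation comes out with a reaction energy of -19.1 kcal/mol from start to end of the path.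

What does the saddle point look like? GFN2-xTB provided both the charges and the Wiberg bond orders. The new bonds show a C4-C6 bond order of 0.36 at the saddle and a C8-C5 bond order of 0.27. The alkene unit of the substrate shows a C8-C4 bond order of 1.41. The ring of the cyclopentadiene shows a C6-C9 bond order of 1.44, a C9-C7 bond order of 1.39 and a C7-C5 bond order of 1.49.

Distances need a yardstick, so what do the new bonds reach? The calculation yields C4-C6 of length 1.57 Å at the product end and a C8-C5 distance of 1.57 Å at the product end.

Now the bond on C4. The computed structure has C4-C6 measuring 2.11 Å at the saddle point. The guess of 2.20 Å for C4-C6 turned out 0.09 Å too long.

And the bond on C8? The same structure has C8-C5 at 2.29 Å in the transition structure. The forecast of 2.35 Å for C8-C5 ended up 0.06 Å too long. The carbonyl group on the alkene lies under the diene (endo), and the other approach is not told here.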